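Let us read this one off the drawing, and you follow each atom with me. The reactant is `[H]/N=[C:5](/[O:6]C)[CH2:1][C:8](=O)[N:4]=[CH2:9]`. C5 is an imidate carbon: it carries an imine nitrogen with its hydrogen, the methoxy oxygen O6 and the methylene C1. C1 is joined on its other side to the acyl carbon C8, which carries a carbonyl oxygen and the nitrogen N4. N4 ends the chain with a double bond to the methylene C9.

What must happen to reach `N=[C:5]=[CH2:1]` and `C[O:6][CH2:9][N:4]=[C:8]=O`? C9-O6 forms, C1-C8 breaks and C5-O6 breaks. Around them, C9-N4 drops to a single bond, C8-N4 rises to a double bond and C1-C5 rises to a double bond. Count the reacting atoms, O6, C5, C1, C8, N4 and C9, and you find a ring of six atoms at the transition state.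

Now, what would you say with nothing but the drawing? The forecaster reasoned that C9 is a strongly electrophilic carbon, and it mistook O6, which as the alkoxy oxygen of an imidate is a poor nucleophile, for a good one. It therefore expected the attack of O6 on C9 to open the events. The forecaster thought that this attack would put negative character on N4, to be passed on to C8, and that this would loosen C1-C8. The rupture of C1-C8 was expected to come only once the new carbon-oxygen bond is largely made. From that sequence the forecaster pictured a path through one transition state that would run in two stages. The forecaster judged the trade of sigma bonds for cumulated pi bonds to cost energy, and it inferred that the transition state should look like the products. For the height, the forecaster assumed that the cost of the cyclic geometry and of breaking a carbon-carbon bond should be combined into its estimate.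

Two conventions before we walk the path. For the energies, the level is B3LYP-D3(BJ)/def2-SVP in the gas phase and the energies are given in electronic energy, unless something else is named; a barrier is counted from the minimum at the reactant end of the path. For the bonds, by bond order is meant the Wiberg bond order in the IAO basis, by charge the IAO charge.

Where do the three sigma bonds stand near the reactant end? The calculation finds that at 24% of the stretch of the path in which the bonds change the electronic energy at B3LYP-D3(BJ)/def2-SVP in the gas phase is 27.6 kcal/mol above the minimum at the reactant end of the path, with C9-O6 at 1.90 Å (bond order 0.27), C1-C8 at 1.58 Å (0.90), C5-O6 at 1.41 Å (0.94).

Next, where does the top of the path lie? According to the calculation, the transition state lies at 65% of the stretch of the path in which the bonds change. The climb to it comes out as a barrier of 55.3 kcal/mol in electronic energy above the minimum at the reactant end of the path at B3LYP-D3(BJ)/def2-SVP in the gas phase. On the same geometries the second level gives a barrier of 59.7 kcal/mol in electronic energy above the minimum at the reactant end of the path at ωB97M-V/def2-TZVP//B3LYP-D3(BJ)/def2-SVP in the gas phase.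

Now look just past the top, and keep your eye on the carbon-carbon bond. There, at 75% of the stretch of the path in which the bonds change the electronic energy at B3LYP-D3(BJ)/def2-SVP in the gas phase is 52.8 kcal/mol above the minimum at the reactant end of the path, with C9-O6 at 1.45 Å (bond order 0.89), C1-C8 at 1.96 Å (0.39), C5-O6 at 2.10 Å (0.19).

How do the bonds line up along the way? For the new bond, C9-O6 is half changed at 37% of the stretch of the path in which the bonds change. For the carbon-carbon bond, C1-C8 is half changed at 70% of that stretch. Along the path C1-C8 lags behind C5-O6.

That leaves the four verdicts. On the sequence: the blind forecast that C9-O6 would change before C1-C8 along the path holds: along the path C9-O6 changes before C1-C8. On the shape of the path: the forecast that the path would run in two stages does not hold: the path runs in one stage. On the place of the transition state: the forecast that the transition state would be late holds: judged by how far the bond changes have come, the transition state is late. On the height: the blind forecast of 36.0 kcal/mol for the barrier in electronic energy above the minimum at the reactant end of the path at B3LYP-D3(BJ)/def2-SVP in the gas phase came out 19.3 kcal/mol too low.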